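The question is which bonds change in the step `CC(=O)/[CH:7]=[CH:8]/[CH2:1][SiH:9](C)C>>CC(=O)[C@@H:7]([CH:8]=[CH2:1])[SiH:9](C)C` and how high its barrier is. In the reactant `CC(=O)/[CH:7]=[CH:8]/[CH2:1][SiH:9](C)C`, C7 carries one hydrogen and an acetyl group, whose carbonyl carbon is bonded directly to C7. C7 is doubly bonded to C8, which carries one hydrogen, and the double bond is drawn trans, with the acetyl group and C1 on opposite sides. C1 is a methylene carbon with two hydrogens, bonded to C8 on one side and to Si9 on the other. Si9 carries one hydrogen and two methyl groups. As drawn, from left to right, this step is a 1,3-silyl shift of an allylsilane. The three carbons C1, C8 and C7 form the chain along which the silicon changes its carbon partner. Si9 starts on C1 and ends on C7, the chain's other end, which stands next to the carbonyl group. The Si9-C1 bond breaks and the Si9-C7 bond forms. C1-C8 rises to a double bond, and C8-C7 drops to a single bond. The hydrogen and the two methyl groups stay on Si9, and the acetyl group stays on C7, with no drawn change in its carbonyl group or its methyl group. No hydrogen changes its atom, and reactant and product have the same atoms. In the product `[CH2:1]=[CH:8][C@H:7](C(C)=O)[SiH:9](C)C`, C7 now bears a hydrogen, the acetyl group, the dimethylsilyl group and a vinyl group, and C1 is the terminal methylene of the new double bond. These four different groups make C7 a stereocentre, and the reactant has none. On geometries from B3LYP-D3(BJ)/def2-SVP throughout: electronic energies in the gas phase, with barriers from the reactant at its lowest located minimum. This step's barrier reads 40.5 kcal/mol at M06-2X/def2-TZVP and 42.3 kcal/mol at ωB97M-V/def2-TZVP, a move by +1.8 kcal/mol. That move has a median of +1.5 kcal/mol in its class (34 steps computed alike) and runs from +1.1 kcal/mol to +1.9 kcal/mol in eight of ten: this step lies inside that span. Add the class's median to a barrier at M06-2X/def2-TZVP: in eight of ten or more of these steps the sum lay within 0.4 kcal/mol of the barrier at ωB97M-V/def2-TZVP; on a next step of the class allow for as much. Held against this step: the sum, 42.0 kcal/mol, lies 0.3 kcal/mol from the barrier at ωB97M-V/def2-TZVP, 42.3 kcal/mol: inside the allowance.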